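`[H]/N=[CH:7]\[CH2:8][CH:2]=O`

Four atoms make up the ring in which the bonds change at the saddle point of this step: C7, C8, C2 and H7. The reactant `[H]/N=[CH:7]\[CH2:8][CH:2]=O` is an open chain as drawn. C7 carries H7 and a double bond to nitrogen, C8 is a methylene carbon, and C2 carries one hydrogen and a double bond to oxygen. In the step H7 moves from C7 to C2. The C7-H7 bond breaks, the C2-H7 bond forms, the C8-C2 bond breaks, and the C8-C7 bond rises to a double bond. One molecule goes in and two come out: `[CH2:8]=[C:7]=N`, in which C7 keeps its double bond to nitrogen, and `[CH2:2]=O`, in which C2 now holds two hydrogens beside its oxygen. The nitrogen and the oxygen stand outside the ring of the reacting atoms at the saddle point.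

The saddle point and the minima on both sides were optimised at B3LYP-D3(BJ)/def2-SVP in the gas phase; every other level named below is a single point on those geometries. How high does the saddle point stand above the reactant end of the path, what reaction energy belongs to the step, and how far do these numbers differ from level to level? Barriers are counted from the minimum at the reactant end of the path; unless something else is named they are given in electronic energy, in the gas phase, at B3LYP-D3(BJ)/def2-SVP. The calculation finds a barrier in electronic energy above the minimum at the reactant end of the path at B3LYP-D3(BJ)/def2-SVP in the gas phase that comes to 78.7 kcal/mol. Beside that barrier stands a 28.1 kcal/mol reaction energy in electronic energy between the minima at the two ends of the path at B3LYP-D3(BJ)/def2-SVP in the gas phase.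

The other levels come in turn. The next single point keeps the basis set and takes the dispersion term out of the energy. It gives a barrier in electronic energy above the minimum at the reactant end of the path at B3LYP/def2-SVP//B3LYP-D3(BJ)/def2-SVP in the gas phase that comes to 78.6 kcal/mol. Beside it stands a 27.2 kcal/mol reaction energy in electronic energy between the minima at the two ends of the path at B3LYP/def2-SVP//B3LYP-D3(BJ)/def2-SVP in the gas phase. At B3LYP-D3(BJ)/def2-SVP, in electronic energy, the D3(BJ) dispersion term moves the barrier, counted from the minimum at the reactant end of the path, by 0.1 kcal/mol, which counts as about the same. The last single point on those geometries brings another functional and another basis set. It delivers a barrier in electronic energy above the minimum at the reactant end of the path at M06-2X/def2-TZVP//B3LYP-D3(BJ)/def2-SVP in the gas phase that comes to 81.5 kcal/mol. Next comes a 27.7 kcal/mol reaction energy in electronic energy between the minima at the two ends of the path at M06-2X/def2-TZVP//B3LYP-D3(BJ)/def2-SVP in the gas phase. Going from B3LYP-D3(BJ)/def2-SVP to M06-2X/def2-TZVP//B3LYP-D3(BJ)/def2-SVP, in electronic energy in the gas phase, raises the barrier, counted from the minimum at the reactant end of the path, by 2.9 kcal/mol.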